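`CC[S@@:9]([CH2:1][CH3:3])=[N:4]S(=O)(=O)c1ccccc1F`

H3-N4 forms, while H3-C3 and C1-S9 break. Their heavy atoms carry these labels in the scheme `CC[S@@:9]([CH2:1][CH3:3])=[N:4]S(=O)(=O)c1ccccc1F>>[CH2:3]=[CH2:1].CC[S:9][NH:4]S(=O)(=O)c1ccccc1F`. The step drawn here, read from left to right, is a syn elimination of a sulfilimine over five centres, the nitrogen taking the beta hydrogen, giving an alkene and a sulfenamide. The starting material is built around a sulfur atom, S9, which carries two ethyl groups and is joined to N4 by a bond drawn double. One of those ethyl groups is the reacting one: C1 is its methylene carbon, bound to S9, and C3 is its methyl carbon, which holds H3. The other ethyl group has no label. N4 bears a sulfonyl group, and the sulfonyl sulfur is attached to a benzene ring with a fluorine on the neighbouring ring carbon. On the way to the products, H3 passes from C3 to N4. C3-C1 rises to a double bond, and the two-carbon unit comes away from S9 as ethylene, with two hydrogens on each carbon. The link between S9 and N4 is drawn double on the left and single on the right. The second product is the sulfenamide, in which S9 holds the unlabelled ethyl group and N4, and N4 holds the former H3 and the sulfonyl group. No structure was relaxed in a solvent model: each such model acts on the gas-phase geometries as they are; as its zero a barrier has the reactant at its lowest located minimum; the level is B3LYP-D3(BJ)/def2-SVP throughout, and the kind of energy is electronic. The barrier of this step is 22.9 kcal/mol in the gas phase, 24.5 kcal/mol in a conductor-like polarizable continuum model of toluene: a change of +1.6 kcal/mol. In the class as counted, 75 steps, the shifts centre on a median of +1.7 kcal/mol, with eight of ten inside +0.7 kcal/mol to +2.5 kcal/mol; this step, itself counted, lies within that span. For a further step that belongs to this class, the class's rule gives that step's barrier in the conductor-like model of toluene as the one in the gas phase plus 1.7 kcal/mol, the margin being 1.0 kcal/mol, the span's greatest distance from the median; such a margin leaves the continuum model's own error aside; the margin of this class is larger than half of its median shift (1.0 kcal/mol against 1.7 kcal/mol): in eight of ten counted steps the barrier shifts the same way, by +0.7 kcal/mol at one end and +2.5 kcal/mol at the other. On the present step 22.9 kcal/mol plus 1.7 kcal/mol comes out at 24.6 kcal/mol; the calculation in the conductor-like model of toluene gives 24.5 kcal/mol, a distance of 0.1 kcal/mol, inside the margin; the barrier in the gas phase, left as it is, lies 1.6 kcal/mol from the value computed in the conductor-like model of toluene. B3LYP-D3(BJ)/def2-SVP puts this step's gas-phase barrier too low: on the same geometries ωB97M-V/def2-TZVP gives 34.2 kcal/mol.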